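How high is the barrier for `O=[S:3]1(=O)[CH2:7][C:9](c2ccccc2)=[C:6](C(F)(F)F)[CH2:2]1>>O=[S:3]=O.FC(F)(F)[C:6]([C:9](c1ccccc1)=[CH2:7])=[CH2:2]`, and what does its transition state look like?

Seeing only these structures, a blind forecaster thought of one single event with both carbon-sulfur bonds partly broken at one transition state. Let us read the drawing patiently, as that forecaster did. The reactant is a five-membered ring in which S3 carries two oxygens and is bonded to C2 and to C7. C6 and C9 are joined by the ring double bond. C9 bears a phenyl group and C6 bears a trifluoromethyl group. On the product side stand sulfur dioxide and an open diene. So C2-S3 and C7-S3 break, C7-C9 rises to a double bond, C6-C2 rises to a double bond and C9-C6 drops to a single bond.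

The step drawn here, read from left to right, is a cheletropic loss of sulfur dioxide from a 3-sulfolene to a diene.

Now follow the forecaster's thinking on the two breaking bonds. It reasoned that the phenyl group on C9 would conjugate with the forming double bond and help the C7 end. The forecaster expected C7-S3 to be the more advanced bond and the longer of the pair. It expected the trifluoromethyl group on C6 to give the C2 end less help, so C2-S3 should stretch less. The forecaster assumed that the ring would make both bonds lengthen in concert.

The height of the climb needed a separate line of thought. The forecaster reasoned from the barrier of the unsubstituted ring. It judged that the phenyl conjugation would lower that barrier. It assumed that the trifluoromethyl group and the remaining effects would roughly cancel. On the look of the transition state, the forecaster reasoned that the stretching would be intermediate between reactant and separated fragments, so the transition state should be central.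

Let us turn to the calculation and begin with the geometry, one side of the ring and then the other. On the phenyl side the path starts with C7-S3 measuring 1.83 Å at the reactant end of the path and passes through C7-S3 measuring 2.18 Å at the transition state. The forecast of 2.45 Å for C7-S3 came out 0.27 Å too long. The trifluoromethyl side opens with C2-S3 measuring 1.83 Å at the reactant end of the path and passes through C2-S3 measuring 2.45 Å at the transition state. The forecast of 2.28 Å for C2-S3 came out 0.17 Å too short.

How far has each bond come? The bond orders are of Wiberg's kind, in the IAO basis and the charges are IAO charges, at B3LYP-D3(BJ)/def2-SVP. Around the sulfur, the saddle point holds C7-S3 with a bond order of 0.42 at the transition state and C2-S3 with a bond order of 0.28. The carbon chain at that same point shows C7-C9 with a bond order of 1.32, C6-C2 with a bond order of 1.43 and C9-C6 with a bond order of 1.38. Now put each breaking bond on a scale of its own: C7-S3 stands at 46% of its change in bond order, while C2-S3 stands at 62% of its change in bond order. The blind forecast that C7-S3 would be the more advanced and longer bond does not hold. The two breaking bonds have made 54% of their change in bond order on average. The blind forecast that the transition state would be central holds: this is a central transition state.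

The charges on the atoms of the breaking bonds are worth a look too, each beside its starting value. The path begins with 1.93 e on S3 at the reactant end of the path and comes to 1.52 e on S3 at the transition state. One methylene end pairs -0.44 e on C7 at the reactant end of the path with -0.35 e on C7 at the transition state. The other methylene end pairs -0.45 e on C2 at the reactant end of the path with -0.29 e on C2 at the transition state.

How many stages does the path have? The path runs in one stage.

That leaves your first question, the energy, and for it we need the terms of the count. What follows is electronic energy at ωB97M-V/def2-TZVP on geometries from B3LYP-D3(BJ)/def2-SVP in the gas phase wherever nothing else is named, with each barrier counted from the reactant at its lowest located minimum. The balance of the whole step comes to a 16.7 kcal/mol reaction energy in electronic energy between the separate, relaxed molecules of the two sides at ωB97M-V/def2-TZVP//B3LYP-D3(BJ)/def2-SVP in the gas phase. The climb itself comes out as a 34.6 kcal/mol barrier in electronic energy above the reactant at its lowest located minimum at ωB97M-V/def2-TZVP//B3LYP-D3(BJ)/def2-SVP in the gas phase. The blind forecast of 33.0 kcal/mol for the barrier in electronic energy above the reactant at its lowest located minimum at ωB97M-V/def2-TZVP//B3LYP-D3(BJ)/def2-SVP in the gas phase came out 1.6 kcal/mol too low, which counts as a hit.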